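`CC(C)/[CH:5]=[S+:7]/[O-:8].CC[C:9](C)=[CH2:4]>>CC[C@@:9]1(C)[C@H:5](C(C)C)[S:7][O:8][CH2:4]1`

`CC(C)/[CH:5]=[S+:7]/[O-:8].C[C:9](C(F)(F)F)=[CH2:4]>>CC(C)[C@@H:5]1[S:7][O:8][CH2:4][C@@:9]1(C)C(F)(F)F`

One class holds both reactions shown: taken from left to right as drawn, either one is a 1,3-dipolar cycloaddition of a sulfine (a thiocarbonyl oxide) to an alkene.

The single change between the two structures is the group on C9: an ethyl group in the ethyl member, a trifluoromethyl group in the trifluoromethyl member. The left-hand side of each reaction holds two separate molecules. One of them is the sulfine common to both members, in which C5 carries an isopropyl group and a double bond to S7, and S7, with a formal positive charge, is bonded to O8, with a formal negative charge. The other is an alkene, with a methylene end at C4 and a double bond from C4 to C9, and C9 also bears a methyl group and the varied group. The right-hand side of each reaction holds one neutral molecule, a saturated ring of five atoms in the sequence C5, S7, O8, C4, C9. Two bonds are new on that side: C5-C9 forms and O8-C4 forms. C5-S7 drops to a single bond, C9-C4 drops to a single bond, and the formal charges on S7 and O8 are gone. On each side the varied group stands directly on C9, an atom whose bonds change.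

Which member has the lower, that is the more negative, reaction energy is said only for differences above 1.0 kcal/mol; the structures of reactants and products were optimised once, at B3LYP-D3(BJ)/def2-SVP, and both levels use them; for both members the reaction energy is taken between the separate, relaxed molecules of the two sides, right-hand side less left-hand side; the four reaction energies are electronic energies, computed for the gas phase.

The reaction energies at B3LYP-D3(BJ)/def2-SVP are -39.7 kcal/mol (the ethyl member) and -41.8 kcal/mol (the trifluoromethyl member): a difference of 2.1 kcal/mol, and the trifluoromethyl member lies lower.

At B3LYP-D3(BJ)/def2-TZVP, -21.4 kcal/mol is computed as the reaction energy of the ethyl member, -21.5 kcal/mol as that of the trifluoromethyl member, 0.1 kcal/mol from each other: no lower member is named.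

The trifluoromethyl member's reaction energy less the ethyl member's equals the energy of an exchange on paper, in which the trifluoromethyl member's reaction runs forwards and the ethyl member's backwards.

On going from B3LYP-D3(BJ)/def2-SVP to B3LYP-D3(BJ)/def2-TZVP the reaction energy of the ethyl member shifts by +18.3 kcal/mol, the one of the trifluoromethyl member by +20.3 kcal/mol; the difference between the two changes by 2.0 kcal/mol, from -2.1 kcal/mol to -0.1 kcal/mol.

From 376 reactions of this class 480 pairs were formed and counted: a pair's difference changes by a median of 0.6 kcal/mol, against 18.3 kcal/mol for a reaction energy alone, both as sizes; in eight pairs out of ten the change is 1.5 kcal/mol or less; 374 pairs can be ranked at B3LYP-D3(BJ)/def2-SVP, and at B3LYP-D3(BJ)/def2-TZVP the ranking is unchanged in 329, reversed in 2 and lost, as too close, in 43; this pair is part of that count.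

In the case of one more pair from this class, no correction is applied: the difference at B3LYP-D3(BJ)/def2-SVP is taken over at B3LYP-D3(BJ)/def2-TZVP, and eight times out of ten that misses by 1.5 kcal/mol or less; the ranking is kept in 329 of 374 ranked pairs; one reaction energy alone shifts by 18.3 kcal/mol in the median, at least double the 0.6 kcal/mol of a difference; agreement between the two settings is counted; the accuracy of either level is a separate matter.

Carried over unchanged, this pair's difference would be off by 2.0 kcal/mol, outside the 1.5 kcal/mol allowed; and a ranking is possible at B3LYP-D3(BJ)/def2-SVP (the trifluoromethyl member lower) but not at B3LYP-D3(BJ)/def2-TZVP.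

How often such an estimate holds was counted on some computed cases of the class; for further cases it may hold less often.

On the same geometries the more reliable ωB97M-V/def2-TZVP gives reaction energies of -31.5 kcal/mol for the ethyl member and -32.3 kcal/mol for the trifluoromethyl member.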